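Question: in the step `[H]/N=[C:6]1/C[CH:7]1[OH:8].O=[C:1]=[O:4]>>[H]/N=[C:6](/C[CH:7]=[O:8])[C:1](=O)[OH:4]`, which bonds change, and what barrier do two kinds of calculation give for it?

Answer: C1-C6 and O4-H8 have to be made, and C6-C7 and O8-H8 have to be broken. Sorted by what happens to the bonds, this step stands with steps that start from two molecules, from a public data set, recomputed alike, in which likewise a carbon-carbon bond forms, a hydrogen-oxygen bond forms, a carbon-carbon bond breaks, a hydrogen-oxygen bond breaks, a carbon-oxygen single bond becomes a double bond and a carbon-oxygen double bond becomes a single bond. Of a structure only the changing bonds, and which of them have an atom in common, decide on membership; 10 non-hydrogen atoms is the largest member's size.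

One molecule is a three-membered carbon ring made up of C6, C7 and one methylene carbon. C6 carries a double bond to an imine nitrogen, and that nitrogen bears one hydrogen. C7 carries one hydrogen and the hydroxyl oxygen O8, whose hydrogen is H8. The partner is carbon dioxide, with its carbon C1 double-bonded to O4 and to a second oxygen. C7-O8 rises to a double bond, and C1-O4 drops to a single bond. At the saddle point the reacting atoms C1, C6, C7, O8, H8 and O4 form a ring of six atoms. The product is an open chain: C6 now bears a carboxylic acid group, made up of C1, its carbonyl oxygen and O4 with the former H8, and C7 is an aldehyde carbon at the end of the methylene link to C6.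

On geometries from B3LYP-D3(BJ)/def2-SVP throughout: electronic energies in the gas phase, with barriers from the separated molecules. From B3LYP-D3(BJ)/def2-SVP to ωB97M-V/def2-TZVP this step's barrier goes from 32.8 kcal/mol to 43.5 kcal/mol: by +10.7 kcal/mol. For that change the class's median is +9.9 kcal/mol over 119 steps computed alike; eight of ten lie between +7.4 kcal/mol and +12.7 kcal/mol; this step lies inside that span. A next step of this class computed alike: its barrier at B3LYP-D3(BJ)/def2-SVP plus the class's median, give or take 2.8 kcal/mol, is what to expect at ωB97M-V/def2-TZVP: it held in eight of ten or more of these steps. This step's own two misses: 10.7 kcal/mol with nothing added, 0.8 kcal/mol with the median added (42.7 kcal/mol against 43.5 kcal/mol); the second is within the allowance. This step belongs to the 119 steps counted.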